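`c1ccc([C@H:7]2[CH:9]=[CH:3][CH2:1]2)nc1>>c1ccc(/[CH:7]=[CH:9]/[CH:3]=[CH2:1])nc1`

`CC(C)(C)O[C@H:7]1[CH:9]=[CH:3][CH2:1]1>>CC(C)(C)O/[CH:7]=[CH:9]/[CH:3]=[CH2:1]`

The two reactions drawn here belong to one class: read from left to right, each is an electrocyclic ring opening of a cyclobutene.

The single change between the two structures is the group on C7. The 2-pyridyl member has a pyridine ring there, bonded to C7 through the ring carbon beside the ring nitrogen. The tert-butoxy member has an oxygen there, and that oxygen carries a tertiary butyl group. Each reactant is a cyclobutene with one substituent, and the ring atoms carry the same labels in both members. C7 bears the group and one hydrogen, C9 and C3 are the alkene carbons, and C1 is the methylene carbon that closes the ring onto C7.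

The bond changes are the same for both members: C7-C1 breaks and the ring opens. In the same step, C7-C9 rises to a double bond, C3-C1 rises to a double bond, and C9-C3 drops to a single bond. The changed group sits directly on C7, an atom that loses a bond. Each product is an open-chain diene running C7, C9, C3, C1, with the group on the C7 end and a methylene end at C1. It is drawn trans across C7-C9.

All barriers here come from one level, B3LYP-D3(BJ)/def2-SVP, in the gas phase; either member's barrier starts from the reactant at its lowest located minimum; both kinds of energy rest on the geometries computed at B3LYP-D3(BJ)/def2-SVP, and the harmonic frequencies are computed there too; which barrier is the lower is said only for gaps over 1.0 kcal/mol; the zero-point-corrected energy is the electronic energy plus the zero-point energy of the harmonic vibrations.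

For the 2-pyridyl member the barrier in electronic energy is 28.3 kcal/mol, for the tert-butoxy member it is 23.4 kcal/mol; the tert-butoxy member's is the lower by 4.9 kcal/mol.

The barriers in the zero-point-corrected energy are 26.6 kcal/mol for the 2-pyridyl member and 21.8 kcal/mol for the tert-butoxy member; the gap is 4.8 kcal/mol, and the lower barrier is the tert-butoxy member's.

The barriers move by -1.7 kcal/mol for the 2-pyridyl member and by -1.6 kcal/mol for the tert-butoxy member between electronic energy and the zero-point-corrected energy; the gap between the two, counted as the tert-butoxy member's barrier less the 2-pyridyl member's, changes from -4.9 kcal/mol to -4.8 kcal/mol, by 0.1 kcal/mol.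

Among 177 counted pairs that 120 reactions of the class form, a barrier's move has a median size of 1.8 kcal/mol, a gap's move one of 0.1 kcal/mol, and eight of ten gaps move by no more than 0.3 kcal/mol; taken over the 110 pairs whose gap is called in electronic energy: the same order in the zero-point-corrected energy in 109, the other order in none, too close to call in 1; this pair is among those counted.

For a further pair of this class, take the gap in electronic energy as the estimate of the gap in the zero-point-corrected energy, usually to within 0.3 kcal/mol; a single barrier is another matter: its median move, 1.8 kcal/mol, is at least twice the gap's, 0.1 kcal/mol; how true the harmonic treatment is lies outside these numbers.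

For this pair the gap's move is 0.1 kcal/mol: within the 0.3 kcal/mol that covers eight cases of ten; and the order stands: the lower barrier is the tert-butoxy member's in electronic energy and in the zero-point-corrected energy.

How often such an estimate holds was counted on some computed cases of the class; for further cases it may hold less often.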